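Start with what sits on the reacting atoms in `[cH:6]1[cH:5][n:7][n:2][cH:3][n:9]1.COC(=O)[C:4](CO)=[CH2:11]>>COC(=O)[C@@:4]1(CO)[C@H:5]2[CH:6]=[N:9][C@H:3]([N:2]=[N:7]2)[CH2:11]1`. The ring of `[cH:6]1[cH:5][n:7][n:2][cH:3][n:9]1` is six-membered and holds three nitrogens. Look at C3: it stands between N2 and N9 and carries one hydrogen. Now C5: it has N7 on one side and C6 on the other, and it too carries one hydrogen. On the alkene, C4 bears the ester group and the hydroxymethyl group, while C11 is a bare methylene end.

Which bonds must change? C5-C4 forms and C3-C11 forms. C4-C11 drops to a single bond, N7-N2 rises to a double bond, and C6-N9 rises to a double bond. C3 and C5 end up joined by three bridges of two atoms each: N2 and N7, N9 and C6, C11 and C4. As drawn, from left to right, this step is a Diels-Alder reaction of an azine with an alkene.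

What would you guess from these structures alone? The forecaster reasoned that the ring and the alkene were both electron poor. It judged the electronic match weak and expected a barrier above what a well matched pairing would give. The forecaster expected C3-C11 to change before C5-C4. It mistook C3 for the most electrophilic carbon of the ring, which is in fact C6, and it saw C11 as the open end of the alkene. The forecaster thought C5-C4 would trail because it would join a ring carbon to a quaternary center. It reasoned that the transition state would be central and that the path would run in one stage with no intermediate.

Now walk the path from the reactant end. Unless something else is named, barriers are counted from the complex of the two partners and given in electronic energy, in the gas phase, at B3LYP-D3(BJ)/def2-SVP. By bond order is meant the Wiberg bond order in the IAO basis. Keep your eye on C5, C4, C3 and C11: 3% of the way along the stretch of the path in which the bonds change, the electronic energy at B3LYP-D3(BJ)/def2-SVP in the gas phase lies 10.0 kcal/mol above the complex of the two partners; C5-C4 measures 2.69 Å (bond order 0.05), C3-C11 measures 2.55 Å (0.07).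

Where does the transition state lie? 52% of the stretch of the path in which the bonds change lies before the transition state. The blind forecast that the transition state would be central holds: the two forming bonds have made 42% of their change in bond order at the transition state, on average: by that measure (under 40% early, over 60% late) it is central; where it lies on the way, in per cent of the stretch, is another measure.

How high is that saddle point? The calculation gives a barrier that comes to 23.6 kcal/mol above the complex of the two partners, in electronic energy at ωB97M-V/def2-TZVP//B3LYP-D3(BJ)/def2-SVP in the gas phase. Along the path itself, the climb comes out as a barrier that comes to 22.4 kcal/mol above the complex of the two partners, in electronic energy at B3LYP-D3(BJ)/def2-SVP in the gas phase. The blind forecast of 26.0 kcal/mol for the barrier in electronic energy above the complex of the two partners at B3LYP-D3(BJ)/def2-SVP in the gas phase lies 3.6 kcal/mol over the calculated value.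

And the sequence of C5-C4 and C3-C11? The blind forecast that C3-C11 would change before C5-C4 along the path has the numbers leaning for it: they put C3-C11 ahead, though not by enough on every measure for a firm call. Concerning the shape of the path, the forecast that the path would run in one stage holds: along the path the bonds change in one stage.

Return to C5-C4 and C3-C11: 95% of the way along the stretch of the path in which the bonds change, the electronic energy at B3LYP-D3(BJ)/def2-SVP in the gas phase lies 0.3 kcal/mol above the complex of the two partners; C5-C4 measures 1.75 Å (bond order 0.82), C3-C11 measures 1.60 Å (0.92). At 95% of that stretch the path is not yet at its end: the energy there lies 7.2 kcal/mol above the minimum at the product end of the path. For the whole step you get a -6.9 kcal/mol reaction energy between the minima at the two ends of the path, in electronic energy at B3LYP-D3(BJ)/def2-SVP in the gas phase. For steps of this kind the more reliable ωB97M-V/def2-TZVP puts the reaction energy about 6 kcal/mol lower than B3LYP-D3(BJ)/def2-SVP does, which would make it about -13 kcal/mol for this step.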